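`C[C@:3]1(C(F)F)[CH:5]=[CH:8][C:7]1=O`

The one bond that has to break is C7-C3, and no bond between atoms that were apart has to be made: `C[C@:3]1(C(F)F)[CH:5]=[CH:8][C:7]1=O>>C/[C:3](C(F)F)=[CH:5]\[CH:8]=[C:7]=O`. On the left stands a four-membered ring built from C3, C5, C8 and C7. C3 is the ring carbon that carries the methyl group and the difluoromethyl group. C7 is the carbonyl carbon, and C5 and C8 are the two ring carbons joined by the double bond, each with one hydrogen. The step drawn here, read from left to right, is an electrocyclic ring opening of a cyclobutenone to a vinylketene. Reading the right-hand side against the left, C8-C5 drops to a single bond, C5-C3 rises to a double bond and C7-C8 rises to a double bond, so C7 ends up doubly bonded to both C8 and its oxygen. The oxygen stays on C7, and the methyl and difluoromethyl groups stay on C3. The right-hand structure is an open chain with no ring left.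

Anyone planning this step wants to know what it takes to part C7-C3, and where along the path that happens. For the numbers here, unless the sentence names something else, read every energy as electronic energy at B3LYP-D3(BJ)/def2-SVP in the gas phase and every barrier as measured from the minimum at the reactant end of the path. Throughout, the bond orders are of Wiberg's kind, in the IAO basis.

The bond to read on the climb is C7-C3: once 3% of the stretch of the path in which the bonds change lies behind, the electronic energy at B3LYP-D3(BJ)/def2-SVP in the gas phase has come to 8.4 kcal/mol above the minimum at the reactant end of the path; C7-C3 measures 1.68 Å (bond order 0.83). At what point has C7-C3 come through the middle of its change? C7-C3 is half changed at 57% of the stretch of the path in which the bonds change. Where on that stretch does the transition state lie? 63% of that stretch lies before the transition state. How high is the barrier that a chemist has to pay for? The calculation comes to a barrier of 27.9 kcal/mol at B3LYP-D3(BJ)/def2-SVP in the gas phase, in electronic energy, above the minimum at the reactant end of the path. Next to it stands a barrier of 31.2 kcal/mol at ωB97M-V/def2-TZVP//B3LYP-D3(BJ)/def2-SVP in the gas phase, in electronic energy, above the minimum at the reactant end of the path. How far has the bond change come at that transition state? Judged by how far the bond change has come at the transition state, 60% (under 40% early, over 60% late), the transition state is central; the per cent of the stretch says where it lies on the way, which is another measure. The path has a single stage.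

Then read C7-C3 once more, with C3 and C7 as the two atoms to keep an eye on: once 98% of the stretch of the path in which the bonds change lies behind, the electronic energy at B3LYP-D3(BJ)/def2-SVP in the gas phase has come to 17.6 kcal/mol above the minimum at the reactant end of the path; C7-C3 measures 2.45 Å (bond order 0.11). The point at 98% of that stretch is not the path's end: its energy stands 23.0 kcal/mol above the minimum at the product end of the path. For the step as a whole the calculation gives a -5.4 kcal/mol reaction energy at B3LYP-D3(BJ)/def2-SVP in the gas phase, in electronic energy, between the minima at the two ends of the path.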